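Which groups sit at the reacting atoms of `Fc1c(F)c(F)c([C@H:1]2[CH:6]=[CH:2][CH2:5]O2)c(F)c1F`? C1 carries a pentafluorophenyl group and H1, and it is bonded to the ring oxygen and to C6. The aryl ring bears fluorine at all five of its remaining carbons, including the two ortho positions flanking its bond to C1. C5 is a methylene carbon bonded to the same ring oxygen and to C2, and H5 is one of its two hydrogens. C2 and C6 are joined by the double bond of the ring.

The reaction as drawn is `Fc1c(F)c(F)c([C@@H:1]2O[CH2:5][CH:2]=[CH:6]2)c(F)c1F>>Fc1c(F)c(F)c(-[c:1]2o[cH:5][cH:2][cH:6]2)c(F)c1F.[H][H]`. The step drawn here, read from left to right, is a loss of dihydrogen from a five-membered ring (a 1,4-elimination across the ring).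

What stands on the product side? There are two molecules. One is `Fc1c(F)c(F)c(-[c:1]2[cH:6][cH:2][cH:5]o2)c(F)c1F`, a furan that carries the pentafluorophenyl group on C1. The other is `[H][H]`, dihydrogen.

Which bonds to hydrogen are gone, and which bond is new? H1-C1 breaks and C5-H5 breaks. H1 and H5 end up bonded to each other: H1-H5 forms. In the furan, C1 bears no hydrogen and C5 bears one.

What becomes of the bonds inside the ring? C1-C6 rises to a double bond and C2-C5 rises to a double bond, while C6-C2 drops to a single bond.

What becomes of the stereocentre? C1 is drawn with a defined configuration in the reactant, and the product has no stereocentre.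

A reaction energy is the difference between the separate, relaxed molecules of the two sides; both levels are run on one set of geometries, from B3LYP-D3(BJ)/def2-SVP; electronic energies in the gas phase are used throughout.

This step's reaction energy reads 8.0 kcal/mol at B3LYP/def2-SVP and 10.3 kcal/mol at B3LYP-D3(BJ)/def2-SVP, a shift of +2.3 kcal/mol.

Over 210 counted steps of this class, shifts run from +1.4 kcal/mol to +2.1 kcal/mol in eight cases of ten, with a median of +1.7 kcal/mol; this step, one of those counted, lies over that span.

As to a further step of the class, add 1.7 kcal/mol to its reaction energy at B3LYP/def2-SVP to estimate the one at B3LYP-D3(BJ)/def2-SVP, give or take 0.4 kcal/mol (how far the span above reaches from its median); it is the shift's spread that the margin measures: how near either level comes to the true value is another matter.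

For this step the rule yields 8.0 kcal/mol plus 1.7 kcal/mol, that is 9.7 kcal/mol; the calculation at B3LYP-D3(BJ)/def2-SVP has 10.3 kcal/mol, 0.6 kcal/mol away, outside the margin.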